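Student: How high is the barrier when the hydroxyl hydrogen of `[H]/[N:9]=[C:1](C)/[C:5]([OH:2])=[CH:3]/N` moves over to the imine nitrogen, and what does the transition state look like?

Tutor: Let us begin the way somebody would who had only the drawings. The forecaster thought at once of a proton moving within one molecule. The drawings give the frame for that. H2 sits on O2 in the reactant and on N9 in the product `C[C:1](=[NH2+:9])/[C:5]([O-:2])=[CH:3]/N`. O2-H2 breaks and N9-H2 forms. The skeleton of heavy atoms keeps its connections. The product is drawn with a positive formal charge on N9 and a negative one on O2.

Next comes the ring. O2 is bonded to C5, C5 is bonded to C1, and C1 is bonded to N9. With H2 between O2 and N9, the reacting atoms close a ring of five.

The forecaster reasoned that a ring of this size would keep the hydrogen off a straight line between oxygen and nitrogen. It reasoned that this bent arrangement should make the transfer costly. The forecaster judged that a product with separated charges and nothing around it to steady them would lie above the reactant. It expected the amino group on C3 and the methyl group on C1 to ease that cost only in part. The forecaster inferred that the transition state should therefore come late and look like the product. It expected the new bond to nitrogen to be close to its final length there, and it expected the bond to oxygen to be clearly stretched. For the barrier, the forecaster assumed that the climb to the product and the cost of the bent ring would both count.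

Now to the calculation, geometry before energy. At the start the calculation gives O2-H2 measuring 0.98 Å at the reactant end of the path. At the far end it gives N9-H2 measuring 1.03 Å at the product end of the path. Between them lies the saddle point, where the calculation finds lengths of 1.19 Å for N9-H2 and 1.37 Å for O2-H2 at the transition state. The vibration that carries the molecule over the top has a single imaginary frequency of 1116i cm-1.

How far have the two bonds changed at that point? A word on terms is needed here: by bond order is meant the Wiberg bond order in the IAO basis, by charge the IAO charge, at B3LYP-D3(BJ)/def2-SVP. The calculation gives a bond order of 0.57 for N9-H2 at the transition state and a bond order of 0.32 for O2-H2. On this scale, on average the two forming and breaking bonds stand at 64% of their change in bond order. As for the two bonds side by side, N9-H2 and O2-H2 are about equally far along at the transition state. As for the course of the whole event, along the path the bonds change in one stage.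

The charges tell where the electrons sit while the hydrogen is under way. The calculation begins with O2 with a charge of -0.51 e at the reactant end of the path and N9 with a charge of -0.47 e. At the saddle point it gives O2 with a charge of -0.61 e at the transition state and N9 with a charge of -0.42 e.

The carbon frame takes part too, though the drawings keep both of its double bonds. For these the calculation gives a bond order of 1.53 for C1-N9 and a bond order of 1.42 for C5-C3.

Now your question about the height can be taken up. A convention comes before any energy: what follows is electronic energy at ωB97M-V/def2-TZVP on geometries from B3LYP-D3(BJ)/def2-SVP in the gas phase wherever nothing else is named, with each barrier counted from the minimum at the reactant end of the path. The calculation gives a barrier of 17.0 kcal/mol in electronic energy above the minimum at the reactant end of the path at ωB97M-V/def2-TZVP//B3LYP-D3(BJ)/def2-SVP in the gas phase. For the step from one minimum to the other it gives a reaction energy of 12.9 kcal/mol in electronic energy between the minima at the two ends of the path at ωB97M-V/def2-TZVP//B3LYP-D3(BJ)/def2-SVP in the gas phase.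

That leaves the guesses, one at a time. On the place of the saddle point along the path: the blind forecast that the transition state would be late holds: this is a late transition state. On the bond to nitrogen: the blind forecast of 1.12 Å for N9-H2 at the transition state came out 0.07 Å too short, which counts as a hit. On the bond to oxygen: the forecast of 1.40 Å for O2-H2 came out 0.03 Å too long, which counts as a hit. On the height: the blind forecast of 24.0 kcal/mol for the barrier in electronic energy above the minimum at the reactant end of the path at ωB97M-V/def2-TZVP//B3LYP-D3(BJ)/def2-SVP in the gas phase came out 7.0 kcal/mol too high.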